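What does this peracid do to the alkene, bond by bond, and how high is the barrier of the step?

Take the reaction as drawn: `C[CH:1]=[CH2:3].FC(F)(F)[C:2](=[O:8])[O:5][OH:7]>>C[C@@H:1]1[CH2:3][O:7]1.FC(F)(F)[C:2]([OH:8])=[O:5]`.

As drawn, from left to right, this step is an epoxidation of an alkene by a peracid (the Prilezhaev reaction).

The alkene is a chain of three carbons, and its double bond joins C1 and C3. C1 carries a methyl group and one hydrogen. C3 is a methylene end with two hydrogens and nothing else on it.

The peracid is an open chain as well. C2 is its carbonyl carbon: it carries a trifluoromethyl group, a double bond to O8 and a single bond to O5. O5 is singly bonded to O7, and this is the oxygen-oxygen link of the peracid. O7 carries H7 at the end of the chain. Neither molecule is drawn with a formal charge, and neither has a ring.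

Now the bonds. Three bonds form and two break. O7 is the oxygen that both alkene carbons bind: C3-O7 forms and C1-O7 forms. O7 keeps neither of its old partners: O7-O5 breaks and O7-H7 breaks. H7 stays within the acid part and binds the carbonyl oxygen: H7-O8 forms.

Three bonds change their order in the same step. C3-C1 drops to a single bond. In the acid part, C2-O8 drops to a single bond and O5-C2 rises to a double bond.

New in the products are a three-membered ring of C1, C3 and O7, with C1 drawn in one defined configuration and bearing its methyl group, and an acid whose C2 now bears a double bond to O5 and a hydroxyl group made of O8 and the former H7.

Both barriers count from the separated molecules, at B3LYP-D3(BJ)/def2-SVP, with geometries and harmonic frequencies of that level, as ideal gases at 298.15 K and 1 atm each; in this class two molecules meet at the saddle point.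

From electronic to Gibbs free energy a barrier adds three changes: zero-point energy, thermal enthalpy, and entropy times minus the temperature.

7.3 kcal/mol in electronic energy, 18.0 kcal/mol in free energy: a correction of +10.7 kcal/mol.

Two molecules become one unit at the saddle point, so free motion turns into vibration: the entropy term alone comes to +10.7 kcal/mol.

177 reactions counted for the class: a median correction of +10.8 kcal/mol, four in five between +10.2 kcal/mol and +11.8 kcal/mol; here it lies inside that range.

A margin of 1.0 kcal/mol around the electronic barrier plus 10.8 kcal/mol took in at least four in five of these reactions: keep it for a further reaction.

This reaction's own sum, 18.1 kcal/mol, misses the computed 18.0 kcal/mol by 0.1 kcal/mol: inside the margin.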